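The bonds to be made and broken are named by the atom labels of the reaction as drawn: `C[C@@H:3]1[CH:2]=[C:5](c2cccc(F)c2)[CH2:8][C:4]1=[O:1]>>C/[CH:3]=[CH:2]\[C:5](c1cccc(F)c1)=[CH2:8].[C-:4]#[O+:1]`.

As drawn, from left to right, this step is a cheletropic loss of carbon monoxide from a cyclic ketone to a diene.

Which bonds break? C3-C4 and C8-C4 break, and these are the two bonds that hold C4 in the ring. No bond forms between atoms that are apart in the reactant.

What does the reactant hold at these atoms? It has a five-membered ring with C4 as its carbonyl carbon, double-bonded to O1. C3 carries a methyl group and one hydrogen, and it is a stereocentre. C8 is a methylene carbon. C2 and C5 share the ring's double bond; C2 carries one hydrogen and C5 a meta-fluorophenyl group.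

What do the two products look like? C4 and O1 form carbon monoxide, drawn with a triple bond, a formal negative charge on C4 and a formal positive charge on O1. In the open-chain diene, C3-C2 rises to a double bond, drawn with its methyl group cis to C5. C5-C8 rises to a double bond, and C2-C5 drops to a single bond.

The geometries are those optimised in the gas phase, and a solvent model enters by single-point energies on them; one level serves throughout, B3LYP-D3(BJ)/def2-SVP, and the energies are electronic; each barrier stands above the reactant at its lowest located minimum.

This step has a barrier of 58.0 kcal/mol in the gas phase and one of 60.3 kcal/mol in a conductor-like polarizable continuum model of acetonitrile: a change of +2.3 kcal/mol.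

Across the 453 steps counted in this class, the barrier shifts by a median of +1.9 kcal/mol, in eight of ten steps by +1.0 kcal/mol to +2.4 kcal/mol; this step belongs to those counted and lies within that span.

For a further step that belongs to this class, add 1.9 kcal/mol to its barrier in the gas phase to estimate the one in the conductor-like model of acetonitrile, in most cases within 0.9 kcal/mol, the farthest that the span runs from its median; such a margin leaves the continuum model's own error aside.

Worked through for this step, 58.0 kcal/mol plus 1.9 kcal/mol equals 59.9 kcal/mol, beside 60.3 kcal/mol computed in the conductor-like model of acetonitrile; the gap, 0.4 kcal/mol, lies inside the margin; the barrier in the gas phase, left as it is, lies 2.3 kcal/mol from the value computed in the conductor-like model of acetonitrile.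

How often such an estimate holds was counted on some computed cases of the class; for further cases it may hold less often.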